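`N#[C:5][C@H:1](O)[C:3](N)=[O:8]`

The question is which bonds change in this rearrangement, and how its barrier stands between two kinds of calculation and among the steps of its class. C1 of the reactant carries a hydroxyl group, a hydrogen and a cyano group, bonded through the cyano carbon C5, and it is joined to C3, the carbon of a primary amide group, which bears an amino group and the carbonyl oxygen O8. The reaction as drawn is `N#[C:5][C@H:1](O)[C:3](N)=[O:8]>>N#[C:5][O:8]/[C:3](N)=[CH:1]/O`. Its class: steps of two public data sets, computed anew, in which bonds between the same elements form, break and change their order in the same pattern.

The reactant is a single neutral molecule, and C1 is its one stereocentre as drawn, with four different groups on it. C5 has a triple bond to nitrogen. O8 stands two bonds from C1 by way of C3, and three bonds from C5 by way of C3 and C1. In this step C1-C5 breaks, and C5-O8 forms as a new bond from the cyano carbon to the carbonyl oxygen. C3-O8 drops to a single bond, and C1-C3 rises to a double bond. The triple bond of the cyano group stands on both sides as drawn, as do the hydroxyl group on C1 and the amino group on C3, and no hydrogen changes its atom. At the saddle point C1, C3, O8 and C5 form a ring of four atoms. The product, an isomer of the reactant, is new in its carbon-carbon double bond: C1 now bears the hydroxyl group and hydrogen, and C3 bears the amino group and O8, which carries the cyano group.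

Barriers from the minimum at the reactant end of the path, in electronic energy, in the gas phase, on geometries optimised at B3LYP-D3(BJ)/def2-SVP. At B3LYP/def2-SVP this step's barrier is 80.2 kcal/mol, at B3LYP-D3(BJ)/def2-SVP 80.7 kcal/mol: a move by +0.5 kcal/mol. That move has a median of +0.3 kcal/mol in its class (241 steps computed alike) and runs from -0.4 kcal/mol to +0.7 kcal/mol in eight of ten: this step lies inside that span. Between B3LYP/def2-SVP and B3LYP-D3(BJ)/def2-SVP the class's median move is small, +0.3 kcal/mol: on a next step of this class computed alike it is the allowance that counts: 0.7 kcal/mol around the barrier at B3LYP/def2-SVP with the median added, as in eight of ten or more of these steps. This step's own sum, 80.5 kcal/mol, misses its barrier at B3LYP-D3(BJ)/def2-SVP by 0.2 kcal/mol: within the allowance; taken as it is, the barrier at B3LYP/def2-SVP misses that at B3LYP-D3(BJ)/def2-SVP by 0.5 kcal/mol; this step is one of the 241 steps counted.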